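Notes on this one, read off the drawing before anything else: `C/N=[CH:5]\[C:7](=[O:6])[NH:1]C>>[O+:6]#[C-:7].C/N=[CH:5]\[NH:1]C`. On the left, C7 is the carbonyl carbon, with O6 double-bonded to it. C7 has two other neighbours. N1 is an amide nitrogen carrying one hydrogen and one methyl group. C5 is an imine carbon carrying one hydrogen, and its double bond goes to an unlabelled nitrogen, which carries the other methyl group. The chain is open, so the reactant has no ring. On the right there are two molecules: `[C-:7]#[O+:6]`, which is carbon monoxide and holds C7 and O6, and `C/N=[CH:5]\[NH:1]C`, where N1 sits directly on C5 and the imine unit stays as drawn.

Counting bonds across the arrow: N1-C5 forms, C7-C5 breaks and N1-C7 breaks. So one bond forms and two break, and all three lie among the same three atoms. C7 goes away still joined to O6.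

What should that cost, and how should it run? The forecaster pictured a shift of N1 from C7 over to C5, coupled to loss of a small stable molecule. It argued that C7 would have to pass through a bridged and electron-deficient geometry. The forecaster thought the open chain would offer nothing to pay for that, so it expected a costly step. The forecaster expected the migration to lead. N1-C7 should stretch and bend toward C5 at the start, and N1-C5 should take shape in a bridged arrangement. C7-C5 should let go only afterwards. The transition state should sit near the middle of the path, with N1 bridged between C7 and C5. C7-C5 should still be largely intact there. The forecaster reasoned that this cleavage would come behind the saddle point as a distinct second phase, so the path would run in two stages.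

Now to the path itself, with two conventions to keep straight. Unless something else is named, an energy here is an electronic energy at B3LYP-D3(BJ)/def2-SVP in the gas phase, and a barrier is counted from the minimum at the reactant end of the path. As for the bonds, bond orders are Wiberg bond orders in the IAO basis and charges are IAO charges.

The atoms to keep an eye on are N1, C5 and C7, with the three bonds among them. Near the start of the stretch, the distances and bond orders are the thing to look at. 1% into the stretch of the path in which the bonds change, the electronic energy at B3LYP-D3(BJ)/def2-SVP in the gas phase stands at 23.9 kcal/mol above the minimum at the reactant end of the path; N1-C5 is 2.23 Å long (bond order 0.04), C7-C5 is 1.52 Å long (0.92), N1-C7 is 1.40 Å long (1.11).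

Next question: where along the stretch is the top of the climb, and how high is it? The transition state comes at 46% of the stretch of the path in which the bonds change. The climb up to that saddle point comes out as a barrier in electronic energy above the minimum at the reactant end of the path at B3LYP-D3(BJ)/def2-SVP in the gas phase that comes to 76.0 kcal/mol. Beside it stands a barrier in electronic energy above the minimum at the reactant end of the path at ωB97M-V/def2-TZVP//B3LYP-D3(BJ)/def2-SVP in the gas phase that comes to 78.3 kcal/mol. The blind forecast of 66.0 kcal/mol for the barrier in electronic energy above the minimum at the reactant end of the path at B3LYP-D3(BJ)/def2-SVP in the gas phase came out 10.0 kcal/mol too low.

And the place of the saddle point, going by the bonds? The blind forecast that the transition state would be central holds: judged by how far the bond changes have come, the transition state is central.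

Do the three bonds change together or one after the other? Taking the two breaking bonds: the forecast that N1-C7 would change before C7-C5 along the path holds: along the path C7-C5 lags behind N1-C7. N1-C7 is half changed at 46% of the stretch of the path in which the bonds change, and C7-C5 is half changed at 62% of that stretch. For the forming bond, N1-C5 is half changed at 45% of that stretch. N1-C5 is further along than C7-C5 at the transition state, and at the transition state, N1-C7 is further along than C7-C5.

How many stages does the whole path have? The blind forecast that the path would run in two stages does not hold: the path has a single stage.

Next, look at the same three bonds a short way past the saddle point. 49% into the stretch of the path in which the bonds change, the electronic energy at B3LYP-D3(BJ)/def2-SVP in the gas phase stands at 75.6 kcal/mol above the minimum at the reactant end of the path; N1-C5 is 1.66 Å long (bond order 0.66), C7-C5 is 1.62 Å long (0.71), N1-C7 is 1.75 Å long (0.57). At 49% of that stretch the path is not yet at its end: the energy there lies 62.3 kcal/mol above the minimum at the product end of the path. The step comes with a reaction energy in electronic energy between the minima at the two ends of the path at B3LYP-D3(BJ)/def2-SVP in the gas phase that comes to 13.3 kcal/mol. On the same geometries the more reliable ωB97M-V/def2-TZVP gives this step a reaction energy of +6.1 kcal/mol.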